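A: The step to look at is `CO[C@@]1(C)C[C@@H:4]2[N:6]=[N:3][C@@:9]1(C)[N:8]=[N:5]2>>CO[C@@]1(C)C[CH:4]=[N:6][N:3]=[C:9]1C.[N:5]#[N:8]`. Two bonds have to break, C9-N8 and N5-C4, and nothing has to be made between atoms that start apart.

B: Where do those two bonds sit in the reactant, `CO[C@@]1(C)C[C@H]2N=N[C@]1(C)N=N2`?

A: C4 and C9 are the bridgeheads of a bicyclic skeleton with three bridges of two atoms each: N6 and N3 in one, N8 and N5 in the second, and in the third a methylene and a carbon bearing a methoxy and a methyl group.

B: So cutting C9-N8 and N5-C4 removes one whole bridge?

A: Yes. N8 and N5 leave as `[N:5]#[N:8]`, and N8-N5 rises to a triple bond.

B: What becomes of the bridge with N6 and N3?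

A: It stays in the ring and its bonds change. C9-N3 rises to a double bond, C4-N6 rises to a double bond, and N6-N3 drops to a single bond.

B: What do the two bridgeheads carry?

A: C4 carries a hydrogen and C9 a methyl group, and both stay in place in `CO[C@@]1(C)CC=NN=C1C`.

B: And the ring that is left?

A: It has six members: C4, N6, N3, C9, the carbon with the methoxy group, and the methylene. Neither of those last two atoms has a bond on the list of changes.

B: Do the drawings show any formal charge?

A: No atom bears one, on either side of the arrow.

B: How high is the pass, then?

A: Each number in a solvent rests on single points at the gas-phase geometries, in electronic energy at B3LYP-D3(BJ)/def2-SVP, and is set against the gas phase; the barrier is counted from the minimum at the reactant end of the path; up to 0.5 kcal/mol counts as about the same. The calculation finds a barrier of 8.8 kcal/mol in the gas phase for this loss of a bridge.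

B: The carbon with the methoxy group is bonded to C9.

A: With the conductor-like model, acetonitrile raises the barrier by 0.2 kcal/mol; toluene raises it by 0.1 kcal/mol: both count as about the same as in the gas phase.

B: The methylene is bonded to C4.

A: With SMD, acetonitrile raises the barrier by 0.6 kcal/mol; toluene raises it by 0.3 kcal/mol: the second counts as about the same as in the gas phase.

B: Which of the two continuum models is used, the conductor-like one or SMD, moves the barrier by no more than 0.5 kcal/mol for either solvent.

A: By charge is meant the IAO charge.

B: The labelled atoms are the bridgeheads C4 and C9 and the four nitrogens N3, N5, N6 and N8: C9-N8 and N5-C4 break, C9-N3 and C4-N6 rise to double bonds, N8-N5 rises to a triple bond, and N6-N3 drops to a single bond.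

A: At the transition state the labelled atoms bear about as much charge, signs aside, as at the reactant end of the path. Of every 100 steps computed alike whose labelled atoms bear about as much charge, signs aside, at the transition state, acetonitrile in the conductor-like model lowers the barrier in 48, leaves it about the same in 35 and raises it in 17: this step is one of the 35 with about the same barrier; in SMD acetonitrile raises this step's barrier.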